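Which bonds have to be made and broken in `N#CC[N:7]=[N+:6]=[N-:3].CC(=O)N[C:9](C)=[CH2:2]>>CC(=O)N[C@@:9]1(C)[N:7](CC#N)[N:6]=[N:3][CH2:2]1`, and what barrier goes with them?

Two bonds have to be made, N7-C9 and N3-C2, and no bond is drawn as breaking outright; the bonds N7-N6 and C9-C2 are the two others that change in the drawing. As drawn, from left to right, this step is a 1,3-dipolar cycloaddition of an azide to an alkene.

Take the azide part by part. It is a chain of three nitrogens, N7, N6 and N3, drawn with double bonds N7-N6 and N6-N3, a positive formal charge on N6 and a negative formal charge on N3. N7 bears a cyanomethyl group, a methylene joined to a cyano group, while N3 is the bare end of the chain. The alkene is an acetamide whose nitrogen is joined to C9. C9 is double-bonded to C2 and also bears a methyl group; C2 is a terminal methylene carbon with two hydrogens. The amide nitrogen keeps its hydrogen and its acetyl group, and the cyano group stays as drawn.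

The substituted ends pair up: N7 joins C9, and the bare end N3 joins the methylene carbon C2. At the saddle point the reacting atoms N7, N6, N3, C2 and C9 form a ring of five atoms. N7-N6 drops to a single bond, and C9-C2 drops to a single bond; N6-N3 is drawn double on both sides of the arrow.

The product is new in its ring of five atoms, which holds three nitrogens in a row, and the formal charges of the azide are gone. C9 now bears four different groups and is drawn as a stereocentre.

On geometries from B3LYP-D3(BJ)/def2-SVP throughout: electronic energies in the gas phase, with barriers from the separated molecules. -2.8 kcal/mol: by so much this step's barrier moves from M06-2X/def2-TZVP, 16.5 kcal/mol, to ωB97M-V/def2-TZVP, 13.7 kcal/mol. Over 443 steps of the class, computed alike, that change has a median of -2.4 kcal/mol; its middle eight tenths run from -2.7 kcal/mol to -1.9 kcal/mol: this step lies under the lower end of that span. The barrier at M06-2X/def2-TZVP with the class's median added came within 0.5 kcal/mol of the barrier at ωB97M-V/def2-TZVP in eight of ten or more of these steps: allow for as much on a next step of the class. Tried on this step: 14.1 kcal/mol expected, 13.7 kcal/mol found at ωB97M-V/def2-TZVP: off by 0.4 kcal/mol, inside the allowance.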